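The groups on the reacting atoms can be read straight off the drawing. In the three-nitrogen dipole `C/[N:1]=[N+:5](\C)[N-:6]C1CC1`, N1 carries a methyl group, the middle atom N5 carries a second methyl group and the formal positive charge, and N6 carries a cyclopropyl group and the formal negative charge. N1 and N5 are joined by a double bond as drawn. The partner is `C1[CH:4]=[CH:7]1`, a ring of three carbons: C4 and C7 share the double bond, each bears one hydrogen, and both are bonded to one methylene group.

What must happen to these atoms? The reaction as drawn is `C/[N:1]=[N+:5](\C)[N-:6]C1CC1.C1[CH:4]=[CH:7]1>>C[N:1]1[N:5](C)[N:6](C2CC2)[C@H:7]2C[C@@H:4]12`. Two bonds form, N1-C4 and N6-C7. C4-C7 drops to a single bond, and N1-N5 drops to a single bond. The product `C[N:1]1[C@@H:4]2C[C@@H:7]2[N:6](C2CC2)[N:5]1C` keeps the three-membered carbon ring, and C4 and C7 now belong as well to a new ring holding N1, N5 and N6.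

Is there a fork at all, when the bonds are the same? Both paths make the same bonds and reach the same product, and they go by two names, exo and endo. At either transition state the reacting atoms form a ring of five atoms. On the exo path the methylene group of the alkene's ring points away from N5; on the endo path it points to the side of N5.

What might separate the two? The forecaster reasoned that the groups on the three nitrogens would lie roughly in the plane of the dipole. It reasoned that an endo methylene group would then meet scant resistance. The forecaster thought that the methylene hydrogens would enjoy a stabilizing contact with the dipole on the endo path. It also thought that this approach would cost the alkene less distortion. The exo arrangement was thought to turn the hydrogens on C4 and C7 toward the groups on N1 and N6. The forecaster expected that the endo path would have the lower barrier.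

The barriers come next. Energies are given in electronic energy at ωB97M-V/def2-TZVP//B3LYP-D3(BJ)/def2-SVP in the gas phase, unless something else is named, and a barrier is counted from the separated molecules. The blind forecast that the endo path would have the lower barrier does not hold: the barrier in electronic energy above the separated molecules at ωB97M-V/def2-TZVP//B3LYP-D3(BJ)/def2-SVP in the gas phase on the exo path, 10.0 kcal/mol, and that on the endo path, 10.0 kcal/mol, are about the same.

How far apart do the two paths stand? The barrier in electronic energy above the separated molecules at ωB97M-V/def2-TZVP//B3LYP-D3(BJ)/def2-SVP in the gas phase of the endo path and that of the exo path lie 0.0 kcal/mol apart, which counts as about the same. The exo path and the endo path lie too close to name a winner.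

How far have the bonds come at the saddle points? The bond orders are of Wiberg's kind, in the IAO basis, at B3LYP-D3(BJ)/def2-SVP. The transition state is early in both paths. The two paths are about the same in the mean share of their change in bond order that the two forming bonds have made, the share of its change in bond order that N1-C4 has made, the share of its change in bond order that N6-C7 has made and the synchronicity, all at the transition state.

And the energy of the whole reaction? The reaction energy in electronic energy between the separate, relaxed molecules of the two sides at ωB97M-V/def2-TZVP//B3LYP-D3(BJ)/def2-SVP in the gas phase on the exo path, -59.4 kcal/mol, and that on the endo path, -59.4 kcal/mol, are about the same.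

How do the barriers look with the method that supplied the geometries? The barrier in electronic energy above the separated molecules at B3LYP-D3(BJ)/def2-SVP in the gas phase on the exo path, 5.2 kcal/mol, and that on the endo path, 5.6 kcal/mol, are about the same.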